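I look at `CCO[C@@H:1]([CH2:7][CH:9]=[CH2:2])[CH:5]=[CH2:6]` and want to know what it does on heating. The forecaster thought of a sigmatropic shift of a diene as soon as it saw the structures. I read the same drawing for myself. C1 carries the ethoxy group. C1 is joined to C7 and to C5. Each of these arms ends in a terminal methylene carbon, C2 on one side and C6 on the other. In the product `CCO/[CH:1]=[CH:5]/[CH2:6][CH2:2][CH:9]=[CH2:7]` the oxygen sits on a vinylic carbon.

I list the changes. C7-C1 breaks. C2-C6 forms. C9-C7 rises to a double bond. C1-C5 rises to a double bond. C2-C9 drops to a single bond. C5-C6 drops to a single bond. The reacting atoms close a ring of six atoms at the saddle point, and its shape is a chair.

Now the forecast. The forecaster reasoned that a lone pair on the oxygen would stabilise the radical or cationic character growing on C1. It reasoned that the breaking bond should therefore be stretched further than in the unsubstituted diene. The forming bond was expected to trail somewhat. The forecaster argued that the conjugated enol ether in the product should make the step downhill, and that this would pull the barrier below that of the bare diene. With these two effects weighed, the forecaster judged that the transition state would be central.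

I turn to the optimised saddle point. I take the new bond as my opening question, and the structure has a C2-C6 distance of 2.18 Å at the transition state. The forecast of 2.05 Å for C2-C6 is 0.13 Å shorter than the calculated value and counts as a hit. The bond that opens is next, and I find a C7-C1 distance of 2.10 Å. On this second length, the forecast of 2.18 Å for C7-C1 is 0.08 Å longer than the calculated value and counts as a hit. As a reference I note a C7-C1 distance of 1.55 Å at the reactant end of the path and a C2-C6 distance of 1.55 Å at the product end of the path.

How far have the bonds come? A convention is needed here: by bond order is meant the Wiberg bond order in the IAO basis, by charge the IAO charge, at B3LYP-D3(BJ)/def2-SVP. Then C2-C6 stands at 41% of its change in bond order at the transition state, and C7-C1 stands at 53% of its change in bond order. Over the pair, the two forming and breaking bonds have made 47% of their change in bond order on average. The four bonds that flank them come as C9-C7 with a bond order of 1.42, C1-C5 with a bond order of 1.34 and C2-C9 with a bond order of 1.49, and then C5-C6 with a bond order of 1.51. I also note that along the path the bonds change in one stage. As to where the saddle point lies, the blind forecast that the transition state would be central holds: the saddle point is central.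

The energies remain. I fix the terms: what follows is electronic energy at ωB97X-D/def2-SVP on geometries from B3LYP-D3(BJ)/def2-SVP in the gas phase wherever nothing else is named, with each barrier counted from the reactant at its lowest located minimum. The two sides of the reaction are linked by a reaction energy in electronic energy between the separate, relaxed molecules of the two sides at ωB97X-D/def2-SVP//B3LYP-D3(BJ)/def2-SVP in the gas phase that comes to -4.7 kcal/mol. How high is the climb? The calculation gives a barrier of 38.4 kcal/mol in electronic energy above the reactant at its lowest located minimum at ωB97X-D/def2-SVP//B3LYP-D3(BJ)/def2-SVP in the gas phase. For that height, the blind forecast of 31.0 kcal/mol for the barrier in electronic energy above the reactant at its lowest located minimum at ωB97X-D/def2-SVP//B3LYP-D3(BJ)/def2-SVP in the gas phase lies 7.4 kcal/mol under the calculated value.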